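The bonds to be made in `[F:7][C:1][F:5].CC(C)(c1ccc(C#N)cc1)[C:9]#[CH:8]>>CC(C)(c1ccc(C#N)cc1)[C:9]1=[CH:8][C@@:1]1([F:7])[F:5]` are C1-C8 and C1-C9. Both run from one carbon, C1, to the two ends of the same triple bond, and every pair of atoms bonded on the left stays bonded on the right. As drawn, from left to right, this step is an addition of a singlet carbene to an alkyne (a cyclopropene forms). The carbene `[F:7][C:1][F:5]` is a neutral carbon, C1, with two neighbours only, F7 and F5, and no hydrogen. The alkyne `[CH:8]#[C:9]C(C)(C)c1ccc(C#N)cc1` is terminal: C8 bears the one hydrogen of the triple bond, and C9 bears a carbon that carries two methyl groups and a benzene ring. That benzene ring has a cyano group on the carbon opposite its point of attachment. In the product `CC(C)([C:9]1=[CH:8][C:1]1([F:7])[F:5])c1ccc(C#N)cc1`, C1, C8 and C9 make up a three-membered ring. C1 has four neighbours there, F7, F5, C8 and C9, while C8 has three, C1, C9 and its hydrogen. C9 has three as well: C1, C8 and the carbon with the two methyl groups, which stands outside the ring. The link C8-C9, drawn triple in the alkyne, is drawn double in the product, the one double bond of the three-membered ring. Every barrier here is an electronic energy at B3LYP-D3(BJ)/def2-SVP; barriers are heights above the separated molecules; no structure was relaxed in a solvent model: each such model acts on the gas-phase geometries as they are. From a conductor-like polarizable continuum model of acetonitrile to the SMD (solvation model based on density) continuum model of acetonitrile this step's barrier goes from 4.9 kcal/mol to 3.0 kcal/mol; that makes a shift of -1.9 kcal/mol. Taking the 95 counted steps of the class together, eight of ten shifts lie from -2.2 kcal/mol to -1.3 kcal/mol, around a median of -1.9 kcal/mol; this step belongs to those counted and lies within that span. As for a further step of this class, take 1.9 kcal/mol off its barrier in the conductor-like model of acetonitrile to estimate the one in the SMD model of acetonitrile, plus or minus 0.6 kcal/mol, the span's greatest distance from the median; such a margin leaves each model's own error aside. Put to this step, the rule gives 4.9 kcal/mol less 1.9 kcal/mol, or 3.0 kcal/mol: to the tenth the barrier computed in the SMD model of acetonitrile; with nothing taken off the gap would be 1.9 kcal/mol. On the same geometries the more reliable ωB97M-V/def2-TZVP puts this step's gas-phase barrier 7.3 kcal/mol higher than B3LYP-D3(BJ)/def2-SVP does.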